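The part that moves is the bond joining one aromatic ring to another, and you turn that bond while each ring keeps its own shape. Each shows a rotation about the bond between two aromatic rings, through the plane. Every bond stays in place along the way, and you finish with the same drawing you began with. OrbMol v2 (a neural network potential) supplied the energies and coordinates. You will need all the drawings before you can say anything about the energies, and you can take them one at a time.

Start with `C[c:6]1[c:4](-[c:8]2[n:1]3c(c(Cl)[cH:3]2)c(N)nc[n:7]3)[cH:2]ccc1N1C(C(N(C(C)=O)CC1)(C)C)=O`, compound P. Here C8-C4 links a ring system carrying an amino group and a chlorine atom to a benzene ring that leads on to a piperazinone. Next to the axis of compound P, C3 bears a hydrogen, N1 belongs to a fused ring, C2 bears a hydrogen and C6 bears a methyl group. Which atoms meet on the way through? Going through the plane brings N1 of compound P past C2 and C3 past C6.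

Turn next to `C=C[CH2:12][n:9]1c(c2ccccc2[cH:14][c:10]1-[c:16]1[cH:11]cc(c[c:13]1COCOC)OC)=O`, compound Q. Here C10-C16 joins an isoquinolone, with an allyl chain on its nitrogen, to a benzene ring carrying a methoxy group and a methoxymethyl ether arm. Of the four atoms beside the axis of compound Q, C14 bears a hydrogen, N9 bears a methylene carbon, C11 bears a hydrogen and C13 bears a methylene carbon. At the saddle point N9 of compound Q faces C11 and C14 faces C13.

Finish with `c1c(N/C(=C2/c3c(cc(C(OC)=O)cc3)NC2=O)c2ccccc2)c[c:18](C)[c:23]([cH:24]1)-[n:20]1[c:19](cc[cH:17]1)[CH2:22]N(C)C`, compound R. Here N20-C23 joins a pyrrole ring with a dimethylamino arm to a benzene ring, which reaches through an amine nitrogen to an oxindole. Around N20-C23 of compound R, C18 bears a methyl group, C24 bears a hydrogen, C19 bears a methylene carbon and C17 bears a hydrogen. At the saddle point C19 of compound R faces C24 and C17 faces C18.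

Now you can ask the real question: how do the barriers rank? Read the drawings once again before you answer. The molecules differ in more than the groups beside the axis. Keep the piperazinone, the allyl chain and the oxindole in view as you follow each turn.

The twist about C8-C4 of compound P goes from about 50° in the form it leaves to 3° at the saddle and to about 55° in the form it reaches. Where N1 of compound P passes C2, N7···H2 closes to 2.05 Å at the saddle. The angle between the two ring planes of compound Q is about 85° in the form it leaves, 15° at the saddle and about 75° in the form it reaches. Where N9 of compound Q passes C11, H12···H11 closes to 1.91 Å in the transition structure. The twist of one ring against the other of compound R moves from about 85° through 2° at the transition state to about 80°. At the transition state, where C19 of compound R meets C24, H22···H24 is down to 1.91 Å.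

Now for the energies. Energies are gas-phase electronic energy, counted from the starting minimum. You climb to a saddle point 7.4 kcal/mol above the start for compound P and to a saddle point 15.4 kcal/mol above the start for compound R. You then meet a barrier of 22.5 kcal/mol for compound Q. One starting conformer of each molecule was followed. The second minimum of compound P sits 1.3 kcal/mol above the first. The step of compound Q ends 1.1 kcal/mol above its start. Each molecule has a single located transition state here, and others may exist. The second minimum of compound R sits 1.2 kcal/mol above the first. The potential was built to copy ωB97M-V with def2-TZVPD. Now return to your question and set the molecules in line. The barriers rise in the order compound P, compound R, compound Q.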